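The tert-butyl member is `CC(C)(C)[N+:6]([B-:5](Cl)(Cl)[CH2:2][CH:7]=[CH2:9])=[CH2:8]>>CC(C)(C)[N:6]([B:5](Cl)Cl)[CH2:8][CH2:9][CH:7]=[CH2:2]`, and the cyclobutyl member is `Cl[B-:5](Cl)([CH2:2][CH:7]=[CH2:9])[N+:6](C1CCC1)=[CH2:8]>>Cl[B:5](Cl)[N:6](C1CCC1)[CH2:8][CH2:9][CH:7]=[CH2:2]`. Taken from left to right as drawn, each of the two reactions is a transfer of the allyl group from boron to the imine carbon within the adduct of an allylborane with an imine, over a ring of six, giving an aminoborane.

The two members differ in one group, the substituent on N6: tert-butyl in the tert-butyl member, cyclobutyl in the cyclobutyl member. The left-hand side of each reaction is a single molecule with two formal charges, a negative one on B5 and a positive one on N6. B5 carries two chlorine atoms, N6 and the allyl carbon C2, and N6 is doubly bonded to the methylene carbon C8. Within the allyl chain, C2 is joined to C7 by a single bond, and C7 to the terminal carbon C9 by a double bond. The right-hand side of each reaction is a neutral aminoborane with three neighbours on B5: two chlorine atoms and N6. N6 bears a chain of four carbons in the sequence C8, C9, C7, C2. The new bond is C9-C8, and C2-B5 is lost. C7-C2 rises to a double bond, while C9-C7 and N6-C8 each drop to a single bond. On each side the varied group sits directly on N6, an atom whose bond to C8 changes.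

For both members the reaction energy is taken between the reactant and the product, each at its lowest located minimum, right-hand side less left-hand side; the structures of reactants and products were optimised once, at B3LYP-D3(BJ)/def2-SVP, and both levels use them; reaction energies are ranked with their signs, the more negative being the lower, and not ranked at 1.0 kcal/mol or less apart; the four reaction energies are electronic energies, computed for the gas phase. The reaction energies at B3LYP/def2-SVP are -19.4 kcal/mol (the tert-butyl member) and -22.8 kcal/mol (the cyclobutyl member), so that the cyclobutyl member lies 3.4 kcal/mol lower. For the reaction energy at B3LYP-D3(BJ)/def2-SVP the calculation returns -17.8 kcal/mol for the tert-butyl member and -19.3 kcal/mol for the cyclobutyl member; the difference comes to 1.5 kcal/mol, and the lower value belongs to the cyclobutyl member. Run the cyclobutyl member's reaction forwards and the tert-butyl member's backwards, on paper: the energy of that exchange is the cyclobutyl member's reaction energy less the tert-butyl member's. The shifts from B3LYP/def2-SVP to B3LYP-D3(BJ)/def2-SVP are +1.6 kcal/mol (the tert-butyl member) and +3.5 kcal/mol (the cyclobutyl member); the difference reads -3.4 kcal/mol at B3LYP/def2-SVP and -1.5 kcal/mol at B3LYP-D3(BJ)/def2-SVP and so changes by 1.9 kcal/mol. Within the class (182 counted pairs from 134 reactions), a pair's difference changes by a median of 0.6 kcal/mol, against 0.6 kcal/mol for a reaction energy alone, both as sizes; in eight pairs out of ten the change is 1.5 kcal/mol or less; for the 123 pairs that can be ranked at B3LYP/def2-SVP, the ranking at B3LYP-D3(BJ)/def2-SVP is the same in 85, reversed in 3 and too close to call in 35; the pairs counted for the class include this pair. Given a further pair from this class, no correction is applied: the difference at B3LYP/def2-SVP is taken over at B3LYP-D3(BJ)/def2-SVP, and eight times out of ten that misses by 1.5 kcal/mol or less; the ranking is kept in 85 of 123 ranked pairs; for a single reaction energy the median shift, 0.6 kcal/mol, is not above the 0.6 kcal/mol by which a difference changes; agreement between the two settings is counted; the accuracy of either level is a separate matter. In this pair the difference changes by 1.9 kcal/mol, outside the rule's 1.5 kcal/mol; the cyclobutyl member stays the lower member, at B3LYP/def2-SVP and at B3LYP-D3(BJ)/def2-SVP.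

How often such an estimate holds was counted on some computed cases of the class; for further cases it may hold less often.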